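`OC(C[C@@H](c1cc(-c2[nH]c3c(n2)cc(cc3)/C(N)=N/[H])[c:10]([c:4]([cH:7]1)-[c:2]1[cH:1]ccc[c:9]1[N+:8]([O-])=[O:5])[OH:3])C(O)=O)=O`

The groups beside C2-C4 are the place to begin, and your question, how this bond turns, comes down to them. Here is the molecule.

`OC(C[C@@H](c1cc(-c2[nH]c3c(n2)cc(cc3)/C(N)=N/[H])[c:10]([c:4]([cH:7]1)-[c:2]1[cH:1]ccc[c:9]1[N+:8]([O-])=[O:5])[OH:3])C(O)=O)=O`

Around C2-C4, C10 bears a hydroxy group, C7 bears a hydrogen, C9 bears a nitro group and C1 bears a hydrogen. The ring that holds C2 is a benzene ring with nothing further on it. What happens here is a rotation around the bond that joins two aromatic rings, through the flat form. The ring that holds C4 is also a benzene ring, and it goes on: the carbon beside C10 holds a benzimidazole with an amidine group on its far ring, and the carbon beside C7 holds a side chain with carboxylic acid groups. This walk leaves those outer groups aside and keeps its eye on the atoms around the bond. Both energies and geometries are those of a neural network potential named OrbMol v2.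

Now ask what the drawing leaves open: it gives neither angles nor distances. Which atoms meet when the rings go through? How far does the twist travel? Does the bond C2-C4 itself respond? What does the nitro group do, and how tight do the meetings get?

Take the meetings first. Going through the plane brings C9 past C7 and C1 past C10. Before the turn the twist of one ring against the other is about 55°, at the transition state 1°, after the turn about 55°. At the saddle point the dihedral angle C9-C2-C4-C10 comes to 179°. Now look at the bond and its surroundings. C2-C4 is 1.48 Å before the turn, 1.51 Å at the transition state and 1.48 Å after the turn. The angle C2-C4-C7 goes from 120° before the turn to 121° in the transition structure and to 120° after the turn. C9-N8 turns as well on the way.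

Next, read the labels at the ring edges: N8 is the nitrogen of the nitro group, H7 sits on C7, H1 sits on C1, and O3 is the oxygen on C10. At the saddle point, where C9 meets C7, N8···H7 is down to 2.07 Å. At the saddle point, where C1 meets C10, H1···O3 is down to 1.94 Å. The potential stands in for ωB97M-V with def2-TZVPD.

What does the passage cost, and how do its ends compare? Barriers start from the starting minimum, in gas-phase electronic energy. The calculation gives a barrier of 11.1 kcal/mol. The barrier is that of a single starting conformer. The end lies at 0.7 kcal/mol against the start, which counts as level. Only this passage was computed, not the one that brings C9 past C10.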